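`C[CH:5](C)[C@@:4](C)(O)[C:8](N)=O`

Start at C4 in the drawing: it bears a hydroxyl group, a methyl group and the amide carbon C8, and its neighbour C5 is the central carbon of an isopropyl group, with two methyl groups and the hydrogen H5: `C[CH:5](C)[C@@:4](C)(O)[C:8](N)=O>>C[C:5](C)=[C:4](C)O.N[CH:8]=O`.

What changes in this step is this: a carbon-hydrogen bond forms, a carbon-carbon bond breaks, a carbon-hydrogen bond breaks and a carbon-carbon single bond becomes a double bond; the class of this step holds steps that start from one molecule, taken from two public data sets and computed anew, that share one pattern of such changes with it. For the class it counts which bonds change and which of them share an atom, nothing else in the molecule; no member has more than 10 non-hydrogen atoms.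

The starting material is a single molecule, a tertiary alcohol with C4 as its stereocentre. C8 carries the amide oxygen and the amino group, and C4-C8 is its one bond to carbon. H5 is the one hydrogen on C5, and neither C4 nor C8 bears a hydrogen.

H5 passes from C5 to C8: the C5-H5 bond breaks and the C8-H5 bond forms. The C4-C8 bond breaks in the same step, and the one molecule comes apart into two. At the saddle point C4, C5, H5 and C8 form a ring of four atoms. The C4-C5 bond rises to a double bond, which gives the enol `C[C:5](C)=[C:4](C)O`, with a methyl group and the hydroxyl group on C4 and two methyl groups on C5. The other product is formamide, `N[CH:8]=O`, in which C8 now bears the former H5 where it bore C4.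

On geometries from B3LYP-D3(BJ)/def2-SVP throughout: electronic energies in the gas phase, with barriers from the minimum at the reactant end of the path. Between B3LYP/def2-SVP and B3LYP-D3(BJ)/def2-SVP this step's barrier moves by -0.4 kcal/mol: from 89.8 kcal/mol to 89.4 kcal/mol. Of its class 309 steps are computed alike: for them that move has a median of -0.2 kcal/mol, and eight of ten lie between -0.6 kcal/mol and +0.3 kcal/mol: this step lies inside that span. In the median the class hardly moves, by -0.2 kcal/mol: what matters is the allowance; for a next step computed alike expect the barrier at B3LYP-D3(BJ)/def2-SVP within 0.5 kcal/mol of its barrier at B3LYP/def2-SVP plus the class's median: the sum lay that near in eight of ten or more of the steps counted. Taken as it is, this step's barrier at B3LYP/def2-SVP misses the one at B3LYP-D3(BJ)/def2-SVP by 0.4 kcal/mol; with the median added it reads 89.6 kcal/mol and misses by 0.2 kcal/mol: within the allowance. The 309 steps counted include this step.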